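What did the forecaster have in hand, and what was hidden from it? It had the drawn structures, the list of bonds that change, and the questions. It had no energy, no distance and no bond order from any calculation.

The structures themselves say this. The reactant `C=[CH:2][N:5](C)/[C:7](C)=[O+:3]\[NH-:8]` carries a formal positive charge on O3 and a formal negative charge on N8. The product `C=[CH:2][NH:8][O:3]/[C:7](C)=[N:5]/C` is drawn with no formal charges. The vinyl carbon C2 moves from one nitrogen to the other: N8-C2 forms and C2-N5 breaks. The reacting atoms C2, N5, C7, O3 and N8 close a ring of five at the transition state.

How high did the climb look from there? The forecaster reasoned that N8 would attack C2 as a nucleophile while N5 takes up the electrons of the loosening bond. It thought that a vinyl carbon bonded in part to two nitrogens at once would be poorly tolerated. It also reasoned that the charge-separated reactant should be high in energy, so that the barrier should be neither small nor extreme.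

What lengths were to be expected at the saddle point? The forecaster pictured two partial bonds changing roughly in step, with both expected to be clearly stretched. The forming bond was expected to be the slightly longer one, since the forecaster thought the nucleophile would not have arrived completely.

Where on the path should the saddle point sit? The forecaster assumed a strong release of energy and argued that the structure would therefore not be late. It concluded that both bonds would be clearly partial, so it expected a central transition state.

Now to what has to be known. The geometry comes before anything else, and here the calculation gives N8-C2 at 1.92 Å and C2-N5 at 1.50 Å at the transition state. For scale, the same bonds in their intact form show a C2-N5 distance of 1.41 Å at the reactant end of the path and an N8-C2 distance of 1.40 Å at the product end of the path.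

Distances alone leave open how far each bond has changed. A convention is needed for that question: charges are IAO charges and bond orders are Wiberg bond orders in the IAO basis, at B3LYP-D3(BJ)/def2-SVP. On that footing the calculation gives N8-C2 with a bond order of 0.47 at the transition state and C2-N5 with a bond order of 0.87. Expressed as progress, N8-C2 has made 40% of its change in bond order, and C2-N5 has made 19% of its change in bond order. As for the sequence, N8-C2 is further along than C2-N5 at the transition state. The two bonds are thus less in step than the forecaster pictured. For the pair as a whole, the two forming and breaking bonds have made 30% of their change in bond order on average at the transition state.

Does the attacking nitrogen give up charge on the way? The calculation gives -0.54 e on N8 at the reactant end of the path and then -0.40 e on N8 at the transition state.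

Only now does the energy come into question, and it too needs its convention: energies are given in electronic energy at ωB97M-V/def2-TZVP//B3LYP-D3(BJ)/def2-SVP in the gas phase, unless something else is named, and a barrier is counted from the minimum at the reactant end of the path. The calculation gives a barrier of 5.6 kcal/mol in electronic energy above the minimum at the reactant end of the path at ωB97M-V/def2-TZVP//B3LYP-D3(BJ)/def2-SVP in the gas phase. For the whole step it gives a reaction energy of -37.5 kcal/mol in electronic energy between the minima at the two ends of the path at ωB97M-V/def2-TZVP//B3LYP-D3(BJ)/def2-SVP in the gas phase.

The verdicts can then be taken item by item. On the forming bond: the blind forecast of 2.05 Å for N8-C2 at the transition state came out 0.13 Å too long, which counts as a hit. On the breaking bond: the forecast of 1.95 Å for C2-N5 came out 0.45 Å too long. On the place of the saddle point along the path: the blind forecast that the transition state would be central does not hold: the transition state is early. On the height of the climb: the blind forecast of 28.0 kcal/mol for the barrier in electronic energy above the minimum at the reactant end of the path at ωB97M-V/def2-TZVP//B3LYP-D3(BJ)/def2-SVP in the gas phase came out 22.4 kcal/mol too high.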